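`O=[C:4]=[C:7](F)F.CO[C:8]#[CH:9]>>CO[C:8]1=[CH:9][C:7](F)(F)[C:4]1=O`

`O=[C:4]=[C:7](F)F.Cl[C:8]#[CH:9]>>O=[C:4]1[C:7](F)(F)[CH:9]=[C:8]1Cl`

One class holds both reactions shown: taken from left to right as drawn, either one is a [2+2] cycloaddition of a ketene with an alkyne to a cyclobutenone.

In the methoxy member and the chloro member alike, the left-hand side holds the same ketene, with the oxygen on C4 and two fluorines on C7, beside a terminal alkyne, C8 triple-bonded to C9. The right-hand side of each is one molecule, a cyclobutenone, whose four-membered ring carries a ketone. Its ring runs C4, C7, C9, C8 and back to C4. In both reactions C7-C9 forms and C4-C8 forms. C7-C4, a double bond on the left, drops to a single bond, and C8-C9, triple on the left, is a double bond on the right. The one group changed is the one on C8: a methoxy group, bonded through its oxygen, in the methoxy member, and a chlorine atom in the chloro member. On both sides that group sits directly on C8, an atom whose bonds change.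

The level B3LYP-D3(BJ)/def2-SVP and electronic energy are common to the four reaction energies; which member has the lower, that is the more negative, reaction energy is said only for differences above 1.0 kcal/mol; the same structures, those optimised in the gas phase, are used in both media; a reaction energy is, for both members, the difference between the separate, relaxed molecules of the two sides, left-hand side subtracted from right-hand side.

The methoxy member has a reaction energy of -84.2 kcal/mol in the gas phase, the chloro member one of -77.6 kcal/mol, so that the methoxy member lies 6.6 kcal/mol lower.

Taken in a conductor-like polarizable continuum model of toluene, the reaction energy is -84.4 kcal/mol in the methoxy member's case and -78.2 kcal/mol in the chloro member's; the methoxy member's reaction energy is the lower of the two, by 6.2 kcal/mol.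

Run the chloro member's reaction forwards and the methoxy member's backwards, on paper: the energy of that exchange is the chloro member's reaction energy less the methoxy member's.

The methoxy member's reaction energy shifts by -0.2 kcal/mol between the gas phase and the conductor-like model of toluene; the chloro member's shifts by -0.6 kcal/mol; the difference reads +6.6 kcal/mol in the gas phase and +6.2 kcal/mol in the conductor-like model of toluene and so changes by 0.4 kcal/mol.

From 74 reactions of this class 83 pairs were formed and counted: the median sizes are 0.5 kcal/mol for the shift of a reaction energy and 0.4 kcal/mol for the change of a difference; in eight pairs out of ten the change stays at 0.9 kcal/mol or less; a lower member is named in the gas phase in 77 pairs; in the conductor-like model of toluene that member stays lower in 73, gives way in none, and the call is too close in 4; this pair was itself counted for the class.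

On a further pair from this class, carry the difference in the gas phase over unchanged; eight times out of ten the difference in the conductor-like model of toluene lies within 0.9 kcal/mol of that; the ranking is kept in 73 of 77 ranked pairs; a difference changes by 0.4 kcal/mol in the median, a reaction energy on its own shifts by 0.5 kcal/mol: more, though not twice as much; agreement between the two settings is counted; the accuracy of the continuum model is a separate matter.

In this pair the difference changes by 0.4 kcal/mol, within the rule's 0.9 kcal/mol; and the methoxy member keeps the lower reaction energy from the gas phase to the conductor-like model of toluene.

How often such an estimate holds was counted on some computed cases of the class; for further cases it may hold less often.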